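`C[N:4]=[N+:6]=[N-:8].CC(C)/[CH:9]=[CH:3]\C`

Student: Which bonds change when this azide meets this alkene, and how high does the path climb?

Tutor: Let us start with the bonds. Two bonds have to be made, N4-C9 and N8-C3. The drawing shows no bond breaking outright, and neither molecule loses an atom. Two other bonds do change as drawn: C9-C3 drops to a single bond, and N4-N6 drops to a single bond.

Here is the reaction as drawn: `C[N:4]=[N+:6]=[N-:8].CC(C)/[CH:9]=[CH:3]\C>>CC(C)[C@@H:9]1[N:4](C)[N:6]=[N:8][C@@H:3]1C`.

Read the left side atom by atom. The chain N4, N6, N8 is the azide. N4 carries a methyl group, N6 bears the formal positive charge and N8 the formal negative charge. In the alkene, C9 carries an isopropyl group, C3 carries a methyl group, and the two carbons are joined by the double bond. Now read the right side. N4 is bonded to C9 and N8 is bonded to C3, so a ring closes. That ring has five atoms: N4, N6, N8, C3 and C9. N6 and N8 are drawn joined by a double bond on both sides of the arrow, and the ring carries no formal charge. The three substituents stay where they were: the methyl group on N4, the isopropyl group on C9 and the methyl group on C3.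

As drawn, from left to right, this step is a 1,3-dipolar cycloaddition of an azide to an alkene.

To follow this step in numbers, we need two conventions. The bond orders are of Wiberg's kind, in the IAO basis. Unless something else is named, an energy here is an electronic energy at B3LYP-D3(BJ)/def2-SVP in the gas phase and a barrier is counted from the complex of the two partners.

Now the path itself. The path runs in one stage.

Where does the transition state lie? 43% of the stretch of the path in which the bonds change lies before the transition state.

How far have the bond changes come there? Judged by how far the bond changes have come at the transition state, 35% on average (under 40% early, over 60% late), the transition state is early; the per cent of the stretch says where it lies on the way, which is another measure.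

How high is it? The climb comes out as a 20.5 kcal/mol barrier in electronic energy above the complex of the two partners at B3LYP-D3(BJ)/def2-SVP in the gas phase. Beside it stands a 24.4 kcal/mol barrier in electronic energy above the complex of the two partners at ωB97M-V/def2-TZVP//B3LYP-D3(BJ)/def2-SVP in the gas phase.

Keep your eye on the four atoms that the new bonds join: N4 with C9, and N8 with C3. What do N4-C9 and N8-C3 measure at the transition state, and what bond orders do they carry? 43% of the way along the stretch of the path in which the bonds change, the electronic energy at B3LYP-D3(BJ)/def2-SVP in the gas phase lies 20.5 kcal/mol above the complex of the two partners; N4-C9 measures 2.19 Å (bond order 0.32), N8-C3 measures 2.12 Å (0.37).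

Stay with the same four atoms. What do N4-C9 and N8-C3 measure further along the stretch? 98% of the way along that stretch, the energy lies at -10.6 kcal/mol; N4-C9 measures 1.63 Å (bond order 0.88), N8-C3 measures 1.54 Å (0.94). At 98% of that stretch the path is not yet at its end: the energy there lies 11.1 kcal/mol above the minimum at the product end of the path. The calculation arrives at a reaction energy that comes to -21.7 kcal/mol in electronic energy between the minima at the two ends of the path at B3LYP-D3(BJ)/def2-SVP in the gas phase.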